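Which bonds change in the reaction `CO[C:3]1=[C:1](OC)[CH2:5][S:4](=O)(=O)[CH2:6]1>>CO[C:3]([C:1](OC)=[CH2:5])=[CH2:6].O=[S:4]=O`, and how high is its barrier?

A methoxy group sits on C3 and another on C1, the two carbons joined by the double bond of the reactant. Next to C3 stands the methylene carbon C6, next to C1 the methylene carbon C5, and both methylene carbons are bonded to S4, which carries two oxygens drawn as double bonds. The reactant is a five-membered ring made of C3, C1, C5, S4 and C6.

On the product side no ring remains. Sulfur stands alone with its two oxygens as sulfur dioxide, and the four carbons form an open chain in the order C5, C1, C3, C6, with each methoxy group on the carbon that bore it in the reactant.

Setting the two sides against each other names the changes. C5-S4 breaks, and C6-S4 breaks in the same step, so S4 loses both of its bonds to carbon and keeps its bonds to oxygen as drawn. The four carbons are already linked in a row in the reactant, so no new connection between atoms appears. What differs along that row is the placing of the double bonds: C5-C1 rises to a double bond, C3-C6 rises to a double bond, and C1-C3 drops to a single bond. The one double bond in the middle of the row thus gives way to two at its ends, and the two carbons that part from sulfur become the terminal methylene groups of the diene. Both methoxy groups stay on the inner carbons of that diene. What remains to be asked is how high the saddle point of this step lies.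

Each number in a solvent rests on single points at the gas-phase geometries, in electronic energy at B3LYP-D3(BJ)/def2-SVP, and is set against the gas phase; the barrier is counted from the minimum at the reactant end of the path; up to 0.5 kcal/mol counts as about the same. The calculation finds a barrier of 16.3 kcal/mol in the gas phase. In acetonitrile the conductor-like model leaves the barrier unchanged to the tenth of a kcal/mol and SMD raises it by 0.1 kcal/mol: both count as about the same as in the gas phase. In toluene the conductor-like model raises the barrier by 0.2 kcal/mol and SMD raises it by 0.3 kcal/mol: both count as about the same as in the gas phase. In the conductor-like model the barrier comes out about the same in acetonitrile and in toluene: 0.2 kcal/mol apart. By charge is meant the IAO charge. As drawn, the labelled atoms are the four carbons C1, C3, C5 and C6 and the sulfur S4, and the bonds that change at them are C5-S4 and C6-S4, which break, C5-C1 and C3-C6, which rise to double bonds, and C1-C3, which drops to a single bond. Signs aside, the labelled atoms bear 0.44 e less charge at the transition state than at the reactant end of the path. In every 100 steps computed alike whose labelled atoms bear over 0.10 e less charge, signs aside, at the transition state, acetonitrile in the conductor-like model lowers the barrier in 31, raises it in 34 and leaves it about the same in 35: this step belongs to the 35 with about the same barrier; in SMD acetonitrile leaves this step's barrier about the same. With the geometries unchanged, a better level, ωB97M-V/def2-TZVP, gives this step a gas-phase barrier of 30.0 kcal/mol.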